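The forecaster could see the drawn reaction, the bonds that change, the level of theory and the medium. No number of the calculation was open to it, neither an energy nor a length. The reaction as drawn is `F/[CH:7]=[CH:2]/[CH:3]=[CH2:4].Fc1cccc(C[CH:6]=[O:9])c1>>Fc1cccc(C[C@@H:6]2[CH2:4][CH:3]=[CH:2][C@@H:7](F)[O:9]2)c1`.

The step drawn here, read from left to right, is a hetero-Diels-Alder reaction of a diene with a heterodienophile.

Partner A is `[CH2:4]=[CH:3]/[CH:2]=[CH:7]/F`, which bears C2, C3, C4 and C7, and partner B is `[O:9]=[CH:6]Cc1cccc(F)c1`, which bears C6 and O9.

Read from the drawing, the methylene end C4 joins the aldehyde carbon C6, and C7, the carbon bearing fluorine, joins the aldehyde oxygen O9, so a six-membered ring closes. C4-C6 and C7-O9 are the two bonds that form. C3-C2 rises to a double bond, while C4-C3, C2-C7 and C6-O9 each drops to a single bond. In the product the fluorine stays on C7, and C6 carries the methylene group that links the new ring to the fluorinated benzene ring.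

The forecaster began with the energy. It judged that neither partner was strongly activated. It reasoned that a carbonyl group should be a poorer partner for a diene than an alkene would be. The forecaster inferred its estimate of the barrier from these two points.

For the lengths, the forecaster turned to the fluorine. The forecaster thought that fluorine at C7 would pull electron density inductively and donate weakly through its lone pairs. It reasoned that C4 would then be the more nucleophilic end of the diene. The forecaster assumed that those lone pairs would buffer partial positive character at C7. It expected the forming carbon-carbon bond to be somewhat shorter than the forming carbon-oxygen bond at the saddle point. The forecaster concluded that such partly formed bonds would mark a central transition state.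

The calculation now takes over. The setting, unless another is named: electronic energy, ωB97M-V/def2-TZVP//B3LYP-D3(BJ)/def2-SVP, the gas phase, with a barrier measured from the separated molecules. The saddle point of the step has a single imaginary frequency of 499i cm-1. The transition state is exo, and its reacting atoms form a ring of six atoms.

The cost of reaching this point can be divided by partner: the electronic distortion energy of partner B at B3LYP-D3(BJ)/def2-SVP in the gas phase, 14.1 kcal/mol, is smaller than that of partner A, 24.8 kcal/mol. Opposite these two costs stands an electronic interaction energy of -23.9 kcal/mol between the two distorted partners at the transition state at B3LYP-D3(BJ)/def2-SVP in the gas phase. A first figure for the climb is a barrier that comes to 14.9 kcal/mol in electronic energy above the separated molecules at B3LYP-D3(BJ)/def2-SVP in the gas phase. The figure for the setting of this discussion is a barrier that comes to 21.0 kcal/mol in electronic energy above the separated molecules at ωB97M-V/def2-TZVP//B3LYP-D3(BJ)/def2-SVP in the gas phase. The blind forecast of 30.0 kcal/mol for the barrier in electronic energy above the separated molecules at ωB97M-V/def2-TZVP//B3LYP-D3(BJ)/def2-SVP in the gas phase was 9.0 kcal/mol too high. The step as a whole comes with a reaction energy of -37.7 kcal/mol in electronic energy between the separate, relaxed molecules of the two sides at ωB97M-V/def2-TZVP//B3LYP-D3(BJ)/def2-SVP in the gas phase.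

Next come the two bonds that form. The optimised structure has C4-C6 at 2.06 Å at the transition state, and the forecast of 2.15 Å for C4-C6 was 0.09 Å too long, which counts as a hit. The bond to oxygen stands as C7-O9 at 2.05 Å, and the forecast of 2.25 Å for C7-O9 was 0.20 Å too long. In the finished product the same two bonds appear as C4-C6 at 1.53 Å at the product end of the path and C7-O9 at 1.38 Å.

The look of the transition state remains, and it needs a measure of its own. By bond order is meant the Wiberg bond order in the IAO basis, by charge the IAO charge, at B3LYP-D3(BJ)/def2-SVP. For the two new bonds the calculation has C4-C6 with a bond order of 0.46 at the transition state and C7-O9 with a bond order of 0.31. Within partner A the same structure shows C3-C2 with a bond order of 1.42, C4-C3 with a bond order of 1.42 and C2-C7 with a bond order of 1.41. The carbonyl bond of partner B appears as C6-O9 with a bond order of 1.45. C4-C6 stands at 46% of its change in bond order, and C7-O9 stands at 30% of its change in bond order. On average the two forming bonds stand at 38% of their change in bond order. The two new bonds show a synchronicity of 0.79 at the transition state. In the motion across the saddle point, C4-C6 makes up 66% of the stretching of the two forming bonds in the imaginary mode, and C7-O9 makes up 34% of the stretching of the two forming bonds in the imaginary mode. Along the path the bonds change in one stage. The blind forecast that the transition state would be central does not hold: the saddle point is early.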